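`F[C:2]F.C[SiH:4](C)C`

Look at three bonds with me, C2-Si4 and C2-H4 to be made and Si4-H4 to be broken, in the reaction as drawn: `F[C:2]F.C[SiH:4](C)C>>C[Si:4](C)(C)[CH:2](F)F`. As drawn, from left to right, this step is an insertion of a singlet carbene into the Si-H bond of a hydrosilane. What do you have on the left? One molecule is difluorocarbene, `F[C:2]F`: its carbon, C2, is joined to two fluorine atoms, and the drawing gives it no formal charge. The other is trimethylsilane, `C[SiH:4](C)C`: Si4 carries three methyl groups and the hydrogen H4. And on the right? You have difluoromethyl(trimethyl)silane, `C[Si:4](C)(C)[CH:2](F)F`. Which bonds are new there? C2-Si4 forms, joining the carbene carbon to the silicon, and C2-H4 forms as well, placing H4 on C2. Which bond is gone? Si4-H4 breaks. Now count the bonds at C2: two on the left, four on the right. Count those at Si4: four on each side. Throughout this class two molecules become one; geometries, harmonic frequencies and energies are all computed at B3LYP-D3(BJ)/def2-SVP in the gas phase; a reaction energy here is the product side's energy less the reactant side's, taken between the separate, relaxed molecules of the two sides. This step's reaction energy: -63.0 kcal/mol in electronic energy, -58.4 kcal/mol with zero-point energy; the correction is +4.6 kcal/mol. The correction is a change in zero-point energy, the energy that every vibration keeps even at absolute zero: one molecule made from two has more vibrations than the two had together. Over 22,029 computed steps of every class in which two molecules become one (up to 28 non-hydrogen atoms), around a median of +4.5 kcal/mol, four in five of the corrections lie from +3.4 kcal/mol to +5.6 kcal/mol; so a step of no known class is estimated by its electronic reaction energy plus 4.5 kcal/mol, with 1.1 kcal/mol as the margin. That count is mostly of cycloadditions, though, and a whole class of any kind can lie outside its margin. In this class by itself 39 steps are counted: a median correction of +5.0 kcal/mol, with four in five from +4.4 kcal/mol to +5.6 kcal/mol; this step lies inside that range. To estimate the reaction energy with zero-point energy of a further step of this class, add 5.0 kcal/mol to its electronic reaction energy and allow 0.6 kcal/mol, that range's farthest reach from its median; a margin here is on the correction alone, not on the reaction energy's own accuracy. On this step the coarser rule gives -58.5 kcal/mol against -58.4 kcal/mol computed: 0.1 kcal/mol apart, inside the coarser rule's margin of 1.1 kcal/mol. The class's rule yields -63.0 kcal/mol plus 5.0 kcal/mol, that is -58.0 kcal/mol, and leaves 0.4 kcal/mol to the computed -58.4 kcal/mol: inside the class's margin of 0.6 kcal/mol; of the two the rule by the count of molecules lands nearer.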